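Across the step in each of these molecules every bond stays in place, and the start and the end carry one drawing. Compound P, `[CH3:5][n:2]1[c:7](-[c:8]2[c:1](ccc[cH:4]2)Oc2ccc(cc2C#N)S(=O)(=O)Nc2ncns2)[cH:3]cn1`, and compound Q, `[c:17]1([c:12](-[c:15]2[c:11](cc(c[cH:9]2)OC)[CH3:16])[cH:13]ccc1)[O:18]c1c(cc(S(Nc2ncns2)(=O)=O)cc1)C#N`, share a common arm: a benzene ring with a cyano group and a sulfonyl group, the sulfonyl nitrogen bonded to a thiadiazole ring, and an ether oxygen joining this benzene ring to the pair of rings that turns. The step, each time, is the passage of two linked aromatic rings through a common plane. In compound P the axis runs from C8, in a benzene ring, to C7, in a pyrazole ring. In compound Q it runs from C12, in a benzene ring, to C15, in a second benzene ring that holds a methoxy group opposite the axis. The ether oxygen sits beside the axis in both, and each partner ring holds a methyl group beside the axis too: on a ring nitrogen in compound P, on a ring carbon in compound Q. The neural network potential OrbMol v2 supplied both geometries and energies. Its geometries give the following account, beginning with compound P.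

Of the four atoms beside the axis of compound P, C3 bears a hydrogen, N2 bears a methyl group, C4 bears a hydrogen and C1 bears an ether oxygen. Which atoms meet as the rings go through the plane? At the saddle point N2 of compound P faces C4 and C3 faces C1. Where N2 of compound P passes C4, the nearest approach is H5···H4 at 2.05 Å. The twist of one ring against the other of compound P goes from about 55° at the start to 2° at the saddle and to about 70° at the end. Counting starts at the first minimum, in gas-phase electronic energy. The turn of the pyrazole ring costs a 6.3 kcal/mol barrier for compound P. A single starting conformer stands behind each barrier. Counted from the start, the final form of compound P is 1.4 kcal/mol higher.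

Compound Q brings the same question to a pair of benzene rings. Around C12-C15 of compound Q, C17 bears an ether oxygen, C13 bears a hydrogen, C11 bears a methyl group and C9 bears a hydrogen. In the flat form of compound Q C17 lines up with C9, and C13 with C11. The twist of one ring against the other of compound Q goes from about 65° at the start to 7° at the saddle point and to about 70° at the end. At the saddle point, where C17 of compound Q meets C9, O18···H9 is down to 2.04 Å. Where C13 of compound Q passes C11, H13···H16 closes to 1.91 Å at the saddle point. The torsion angle C17-C12-C15-C11 of compound Q measures -173° at the saddle. The framework around the axis also takes part in the passage. C12-C15 of compound Q is 1.49 Å at the start, 1.51 Å in the transition state and 1.49 Å at the end. The angle C17-C12-C15 of compound Q goes from 120° at the start to 126° in the transition structure and to 121° at the end. The path holds a climb of 18.5 kcal/mol to the saddle point for compound Q and a barrier of 15.6 kcal/mol for the way back of compound Q. The second minimum of compound Q sits 2.9 kcal/mol above the first.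

The potential mimics ωB97M-V/def2-TZVPD. The account here follows each molecule along the path drawn, with the edge bearing the ether oxygen meeting an atom bearing a hydrogen. One saddle point was found per molecule, and others may exist. The methoxy group of compound Q lies on the far edge of its partner ring, with the second nitrogen of the pyrazole ring on the far side in compound P. The molecules differ in more than the groups next to the axis. With those two paths set side by side, the comparison reads in one line. Compound Q has the higher barrier, 12.2 kcal/mol above that of compound P.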